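`CN(C)C(=O)[CH:8]=[N+:6]=[N-:1].FC(F)[C:2]#[CH:5]`

Start with the ring of five atoms in which the bonds change: C8, N6 and N1 come from `CN(C)C(=O)[CH:8]=[N+:6]=[N-:1]`, and C2 and C5 come from `FC(F)[C:2]#[CH:5]`. Read the two molecules with me. In the chain, N6 carries the formal plus charge and N1 the formal minus charge. C8 holds one hydrogen and the dimethylamide group. In the other molecule, C2 and C5 share a triple bond; C2 carries the difluoromethyl group and C5 carries a hydrogen.

What must happen? The two ends of the chain, C8 and N1, each have to find a carbon of the triple bond. You see at once that there are two ways to do that, and they differ in which carbon meets which end.

One way is the path named substituted carbon at carbon, drawn `CN(C)C(=O)[CH:8]=[N+:6]=[N-:1].FC(F)[C:2]#[CH:5]>>CN(C)C(=O)[C@H:8]1[N:6]=[N:1][CH:5]=[C:2]1C(F)F`. Here C8-C2 forms and N1-C5 forms. The ring carbon bearing the difluoromethyl group ends up joined to C8, and you read the product as `CN(C)C(=O)[C@H]1N=NC=C1C(F)F`. The other way is the path named substituted carbon at nitrogen, drawn `CN(C)C(=O)[CH:8]=[N+:6]=[N-:1].FC(F)[C:2]#[CH:5]>>CN(C)C(=O)[C@H:8]1[N:6]=[N:1][C:2](C(F)F)=[CH:5]1`. Here C8-C5 forms and N1-C2 forms. Now the carbon bearing the difluoromethyl group is joined to N1, and the product is `CN(C)C(=O)[C@@H:8]1[CH:5]=[C:2](C(F)F)[N:1]=[N:6]1`. In both products C8-N6 drops to a single bond, and the triple bond between C2 and C5 ends as a double bond in the ring.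

What stays open? How far have the forming bonds come at each transition state? Do the two bonds of a path keep pace with each other? How high is each barrier? Can the calculation separate the two paths? Keep these questions in mind as we walk along each path in turn.

We need a word on convention here: by bond order is meant the Wiberg bond order in the IAO basis, at B3LYP-D3(BJ)/def2-SVP.

Take the substituted carbon at carbon path. Its saddle point shows lengths of 2.25 Å for C8-C2 and 2.24 Å for N1-C5 at the transition state of the substituted carbon at carbon path. How far does that put them in bond order? On average the two forming bonds stand at 28% of their change in bond order.

Turn now to the substituted carbon at nitrogen path, where C8 and N1 have traded their carbons. Its optimised structure has lengths of 2.18 Å for C8-C5 and 2.36 Å for N1-C2 at the transition state of the substituted carbon at nitrogen path. And the bond orders there? On average the two forming bonds stand at 26% of their change in bond order. The two structures also share a shape: at each transition state the non-reacting carbonyl group on C8 is s-trans, with its oxygen on the side of its bond to C8 away from the double bond C8-N6.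

You have the geometry now, and the question turns to height. How high are the barriers? The level is ωB97M-V/def2-TZVP//B3LYP-D3(BJ)/def2-SVP in the gas phase, the energies are given in electronic energy and a barrier is counted from the separated molecules, unless something else is named. Set the two paths side by side: the barrier in electronic energy above the separated molecules at ωB97M-V/def2-TZVP//B3LYP-D3(BJ)/def2-SVP in the gas phase on the substituted carbon at carbon path, 17.6 kcal/mol, and that on the substituted carbon at nitrogen path, 17.1 kcal/mol, are about the same. What separates them, in numbers? The barrier in electronic energy above the separated molecules at ωB97M-V/def2-TZVP//B3LYP-D3(BJ)/def2-SVP in the gas phase of the substituted carbon at nitrogen path and that of the substituted carbon at carbon path lie 0.5 kcal/mol apart, which counts as about the same. Does the calculation name a path, then? The substituted carbon at nitrogen path and the substituted carbon at carbon path lie too close to name a winner.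

What sets the two transition states apart? Take their position along the path. The transition state is early in both paths. Take the mean progress of the forming bonds next: the mean share of their change in bond order that the two forming bonds have made at the transition state of the substituted carbon at carbon path, 28%, and that at the transition state of the substituted carbon at nitrogen path, 26%, are about the same. Now look inside each pair of bonds. C8-C2 and N1-C5 are about equally far along at the transition state of the substituted carbon at carbon path. A single figure for each path puts the two side by side: the synchronicity at the transition state of the substituted carbon at nitrogen path, 0.80, is smaller than that at the transition state of the substituted carbon at carbon path, 0.95.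

Now turn from the saddle points to the other end of each path, the two rings. How do their reaction energies compare? The reaction energy in electronic energy between the separate, relaxed molecules of the two sides at ωB97M-V/def2-TZVP//B3LYP-D3(BJ)/def2-SVP in the gas phase on the substituted carbon at nitrogen path, -53.6 kcal/mol, is higher than that on the substituted carbon at carbon path, -55.8 kcal/mol.

A second pair of barriers remains for you to lay beside the pair you have seen: the barrier in electronic energy above the separated molecules at B3LYP-D3(BJ)/def2-SVP in the gas phase on the substituted carbon at carbon path, 11.8 kcal/mol, and that on the substituted carbon at nitrogen path, 11.9 kcal/mol, are about the same.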